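Student: When somebody quotes the barrier of this cycloaddition, which number do they mean?

Tutor: Start with the structures as drawn. The five-membered ring `N#C[c:2]1[cH:4][cH:5]o[cH:1]1` has an oxygen atom flanked by C1 and C5, and it bears a cyano group on C2, next to C1. The partner `C/[CH:8]=[CH:9]/[N+](=O)[O-]` bears a methyl group on C8 and a nitro group on C9. C5-C9 forms and C1-C8 forms, and the reacting atoms make a ring of six at the exo transition state. C4-C2 rises to a double bond, while C9-C8, C1-C2 and C4-C5 drop to single bonds. The product is `C[C@H]1[C@H]([N+](=O)[O-])[C@H]2C=C(C#N)[C@@H]1O2`, with the oxygen atom as a bridge.

From the structures alone, a forecaster expected a reluctant ring partner, one that would give up its cyclic stabilisation on closing. It reasoned that the cyano group would take electron density out of that partner, so the forecaster thought the electronic pairing with the nitro compound less than ideal. The nitro compound itself was expected to react readily. The forecaster judged that these costs should nearly offset what the conversion of two pi bonds into two sigma bonds would return.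

Before any energy, the convention: the level is ωB97M-V/def2-TZVP//B3LYP-D3(BJ)/def2-SVP in the gas phase and the energies are given in electronic energy, unless something else is named; a barrier is counted from the separated molecules. For this saddle point the calculation finds a barrier in electronic energy above the separated molecules at ωB97M-V/def2-TZVP//B3LYP-D3(BJ)/def2-SVP in the gas phase that comes to 21.2 kcal/mol. The blind forecast of 19.0 kcal/mol for the barrier in electronic energy above the separated molecules at ωB97M-V/def2-TZVP//B3LYP-D3(BJ)/def2-SVP in the gas phase was 2.2 kcal/mol too low. Across the whole step the result is a -13.3 kcal/mol reaction energy in electronic energy between the separate, relaxed molecules of the two sides at ωB97M-V/def2-TZVP//B3LYP-D3(BJ)/def2-SVP in the gas phase. On that quantity, the blind forecast of -10.0 kcal/mol for the reaction energy in electronic energy between the separate, relaxed molecules of the two sides at ωB97M-V/def2-TZVP//B3LYP-D3(BJ)/def2-SVP in the gas phase was 3.3 kcal/mol too high.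

Now change the starting point of the count. The two partners form a complex, and from there the same saddle point has a barrier in electronic energy above the complex of the two partners at ωB97M-V/def2-TZVP//B3LYP-D3(BJ)/def2-SVP in the gas phase that comes to 27.8 kcal/mol.

Next, keep the geometries and change the level. Side by side, the barrier in electronic energy above the separated molecules in the gas phase, always with the saddle point and the minima on both sides as optimised at B3LYP-D3(BJ)/def2-SVP, comes to 17.1 kcal/mol at B3LYP-D3(BJ)/def2-SVP, 21.1 kcal/mol at B3LYP-D3(BJ)/def2-TZVP, 13.5 kcal/mol at PBE0-D3(BJ)/def2-SVP, 19.3 kcal/mol at ωB97X-D/def2-SVP and 21.2 kcal/mol at ωB97M-V/def2-TZVP. Each can be set against the geometry's own level. With the other basis set, in electronic energy in the gas phase, the change from B3LYP-D3(BJ)/def2-SVP to B3LYP-D3(BJ)/def2-TZVP//B3LYP-D3(BJ)/def2-SVP raises the barrier, counted from the separated molecules, by 4.0 kcal/mol. For the second functional, in electronic energy in the gas phase, the change from B3LYP-D3(BJ)/def2-SVP to PBE0-D3(BJ)/def2-SVP//B3LYP-D3(BJ)/def2-SVP lowers the barrier, counted from the separated molecules, by 3.6 kcal/mol. For the third, in electronic energy in the gas phase, the change from B3LYP-D3(BJ)/def2-SVP to ωB97X-D/def2-SVP//B3LYP-D3(BJ)/def2-SVP raises the barrier, counted from the separated molecules, by 2.2 kcal/mol.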